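The carbon at the centre of this step bears a chlorine and a methylene group, and that methylene group leads on to a cyclopentane ring: `C1CCC(C[C@:7]2([Cl:9])[N:3]=[N:8]2)C1>>C1CCC(C[C:7][Cl:9])C1.[N:3]#[N:8]`. As drawn, from left to right, this step is a loss of dinitrogen from a diazirine to a carbene. The left side is a single molecule, `[Cl:9][C:7]1(CC2CCCC2)[N:3]=[N:8]1`. It holds a three-membered ring of one carbon and two nitrogens, and a second ring of five carbons. C7 is the carbon of the small ring and bears the chlorine Cl9. N3 and N8 are the two nitrogens, joined to each other by a double bond. The right side is two molecules. One is `[Cl:9][C:7]CC1CCCC1`, in which C7 is a neutral carbon with no hydrogen on it. The other is `[N:3]#[N:8]`, dinitrogen, made of N3 and N8 alone. Two bonds break: C7-N3 and C7-N8. Both are ring bonds, and with them the three-membered ring is gone. On the left C7 has four bonds, two of them inside the small ring; on the right it has two. No bond forms between atoms that were apart on the left. N3-N8 is drawn as a triple bond on the product side. No atom on either side carries a formal charge. Throughout this class one molecule becomes two; the level is B3LYP-D3(BJ)/def2-SVP in the gas phase, for geometries and harmonic frequencies too; each reaction energy is the difference between the separate, relaxed molecules of the two sides: what the product side has, less what the reactant side has; each species counts as an ideal gas at 1 atm, 298.15 K. For this step the calculation gives a reaction energy of 15.2 kcal/mol in electronic energy and of 1.3 kcal/mol in free energy: its correction is -13.9 kcal/mol. -10.9 kcal/mol is the entropy term by itself: splitting one molecule into two trades vibration for translation and rotation; zero-point energy and thermal enthalpy make up the other -3.0 kcal/mol of the correction. Leaving the class aside and counting all 8,144 computed steps in which one molecule becomes two, none larger than 24 non-hydrogen atoms, the middle one of the corrections is -15.1 kcal/mol; four in five stay between -17.1 kcal/mol and -13.3 kcal/mol; for a similar step of a class not counted here: take 15.1 kcal/mol off its electronic reaction energy; margin 2.0 kcal/mol. The margin is too narrow for some kinds of splitting, though, which take off about 18 kcal/mol. Within the class, over 107 counted steps, the correction has its median at -14.3 kcal/mol; -14.8 kcal/mol to -12.9 kcal/mol holds four of five; this step's own correction lies inside that range. For a further step of the class: take 14.3 kcal/mol off its electronic reaction energy to obtain the one in free energy; margin 1.4 kcal/mol, that range's farthest reach from its median; a margin here is on the correction alone, not on the reaction energy's own accuracy. For this step the count of molecules alone leads to 0.1 kcal/mol, the calculation to 1.3 kcal/mol: a gap of 1.2 kcal/mol, inside the count's margin of 2.0 kcal/mol. By the class's rule the estimate is 15.2 kcal/mol less 14.3 kcal/mol, or 0.9 kcal/mol: a gap of 0.4 kcal/mol to the computed 1.3 kcal/mol, inside that rule's margin of 1.4 kcal/mol; the nearer estimate is the class's. With the geometries unchanged, a better level, ωB97M-V/def2-TZVP, gives this step an electronic reaction energy of +9.5 kcal/mol. In free energy that makes -4.4 kcal/mol, which is downhill, not uphill.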